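`[CH:8]#[N+:1][CH2-:6].Clc1cccc([C:7]#[CH:2])c1`

What changes in this ring closure when the 3-chlorophenyl group on the triple bond is swapped for a pentafluorophenyl group?

The single change sits on C7: a 3-chlorophenyl group in one member, a pentafluorophenyl group in the other. Everything else stays as it was. Let us go slowly and start with the drawing. Here is the 3-chlorophenyl reaction with its reacting atoms labelled: `[CH:8]#[N+:1][CH2-:6].Clc1cccc([C:7]#[CH:2])c1>>Clc1cccc([C:7]2=[CH:2][CH2:6][N:1]=[CH:8]2)c1`. The pentafluorophenyl member starts from the same small partner, `[CH:8]#[N+:1][CH2-:6]`, and from `[CH:2]#[C:7]c1c(F)c(F)c(F)c(F)c1F`. The small partner brings C6 and C8 at its two ends, with N1 between them. The other molecule brings C7 and C2, joined by a triple bond in the reactant and by a double bond in the product; N1-C8 likewise goes from a triple bond to a double bond. Two bonds form, C8-C7 and C6-C2. The drawn product holds a five-membered ring with the aryl group on it.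

Now place the change. The aryl group stands directly on C7, an atom that gains a bond, and C2, the atom that gains the other new bond, is its neighbour. That leaves three questions. How high is the barrier in each member? What has happened to C8-C7 and to C6-C2 at each transition state? Where does each reaction end?

Before any number, we need the convention for energies: unless something else is named, an energy here is an electronic energy at ωB97M-V/def2-TZVP on geometries from B3LYP-D3(BJ)/def2-SVP in the gas phase, and a barrier is counted from the separated molecules. With that agreed, the calculation answers the question on the barriers: from the pentafluorophenyl member to the 3-chlorophenyl member the barrier in electronic energy above the separated molecules at ωB97M-V/def2-TZVP//B3LYP-D3(BJ)/def2-SVP in the gas phase goes up by 2.1 kcal/mol, from 6.7 kcal/mol to 8.8 kcal/mol.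

Next come the two transition states, and for their bonds we need one more convention: bond orders are Wiberg bond orders in the IAO basis, at B3LYP-D3(BJ)/def2-SVP. On where each saddle point sits along its path, the transition state is early in both members. The bond to ask about next is C8-C7, the one that ends on the carbon carrying the aryl group, and then C6-C2, one atom away. Setting the two saddle points side by side, the two members are about the same in the mean share of their change in bond order that the two forming bonds have made, the share of its change in bond order that C8-C7 has made, the share of its change in bond order that C6-C2 has made and the synchronicity, all at the transition state.

Then the end of the path, the ring itself. For the two products, the reaction energy in electronic energy between the separate, relaxed molecules of the two sides at ωB97M-V/def2-TZVP//B3LYP-D3(BJ)/def2-SVP in the gas phase for the 3-chlorophenyl member, -95.2 kcal/mol, is higher than that for the pentafluorophenyl member, -96.6 kcal/mol.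

How far does the effect on the barrier hang on the method? With the energies of the geometry optimisation itself, the barrier in electronic energy above the separated molecules at B3LYP-D3(BJ)/def2-SVP in the gas phase for the pentafluorophenyl member, 4.2 kcal/mol, is lower than that for the 3-chlorophenyl member, 6.5 kcal/mol.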